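Student: Which bonds are made and broken in `C[C@@H:8]1[CH:1]=[C:4](c2ccc(C#N)cc2)[CH2:6][S:9]1(=O)=O>>C/[CH:8]=[CH:1]\[C:4](c1ccc(C#N)cc1)=[CH2:6].O=[S:9]=O`, and what sits at the reacting atoms?

Tutor: Two bonds have to break, C8-S9 and C6-S9, and both end at the sulfur S9. As drawn, from left to right, this step is a cheletropic loss of sulfur dioxide from a 3-sulfolene to a diene. The left side is one neutral molecule, a five-membered ring of four carbons and one sulfur, with two oxygens on the sulfur. The right side is two neutral molecules. S9 takes both of its oxygens along and stands there as sulfur dioxide, `O=S=O`, and the four ring carbons make up the open chain of the diene `[CH2:6]=[C:4](/[CH:1]=[CH:8]\C)c1ccc(C#N)cc1`. The new double bonds on the product side lie between atoms that are joined in the ring already: C8-C1 rises to a double bond, C4-C6 rises to a double bond, and C1-C4 drops to a single bond. Now the substituents, atom by atom. C8 carries a methyl group and one hydrogen, and it is a stereocentre in the reactant, with its configuration drawn; on the product side it is an alkene carbon, and across its double bond the methyl group and C4 are drawn cis. C1 carries one hydrogen. C4 carries the aryl group, a benzene ring with a cyano group para to the point of attachment. C6 carries two hydrogens, and on the product side it is the methylene end of the diene.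

Only the level of the energy changes: the geometries are those of B3LYP-D3(BJ)/def2-SVP; electronic energies in the gas phase are used throughout; by reaction energy is meant the difference between the separate, relaxed molecules of the two sides. From B3LYP-D3(BJ)/def2-SVP to B3LYP-D3(BJ)/def2-TZVP this step's reaction energy goes from 11.5 kcal/mol to 15.6 kcal/mol; that is a shift of +4.1 kcal/mol. Among the 493 steps counted for this class, the same change of level shifts the reaction energy by +4.1 kcal/mol in the median, by +2.3 kcal/mol to +5.6 kcal/mol in eight of ten; this step, one of those counted, lies inside that span. For a further step in this class, add 4.1 kcal/mol to its reaction energy at B3LYP-D3(BJ)/def2-SVP to estimate the one at B3LYP-D3(BJ)/def2-TZVP, usually to within 1.8 kcal/mol, as far as that span reaches from the median; what the margin covers is the shift's spread among the counted steps, not the error of either level. Worked on this step, 11.5 kcal/mol plus 4.1 kcal/mol makes 15.6 kcal/mol: the value at B3LYP-D3(BJ)/def2-TZVP, to the tenth.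

How often such an estimate holds was counted on some computed cases of the class; for further cases it may hold less often.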